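Student: When somebody quotes the barrier for two of these ketenes joining into a ring, which number do they mean?

Tutor: Let us begin with the molecules as they are drawn. Both partners are the same compound, `O=[C:3]=[CH:8]C(F)(F)F` and `O=[C:5]=[CH:1]C(F)(F)F`. In each, a carbonyl carbon is doubly bonded to oxygen on one side and to a carbon on the other, and that second carbon carries one hydrogen and a trifluoromethyl group. C3 and C5 are the carbonyl carbons; C8 and C1 are the carbons that bear the trifluoromethyl groups.

The product is `O=[C:3]1[C@@H:8](C(F)(F)F)[C:5](=O)[C@@H:1]1C(F)(F)F`, a four-membered ring of carbon atoms with two carbonyl groups opposite each other. To get there, C8-C5 forms and C3-C1 forms. C8-C3 drops to a single bond, and C1-C5 drops to a single bond as well. The two carbon-oxygen double bonds are drawn unchanged.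

That leaves your question in a sharper form. How high does the saddle point lie, and does the answer depend on the method used to evaluate the energy? Before any figure, a convention is needed: what follows is electronic energy at ωB97M-V/def2-TZVP on geometries from B3LYP-D3(BJ)/def2-SVP in the gas phase wherever nothing else is named, with each barrier counted from the separated molecules.

With that fixed, the calculation finds a barrier of 25.1 kcal/mol in electronic energy above the separated molecules at ωB97M-V/def2-TZVP//B3LYP-D3(BJ)/def2-SVP in the gas phase.

Now keep the geometries and change only the method of the energy. Set side by side, the barrier in electronic energy above the separated molecules in the gas phase, always with the saddle point and the minima on both sides as optimised at B3LYP-D3(BJ)/def2-SVP, comes to 19.6 kcal/mol at B3LYP-D3(BJ)/def2-SVP, 25.0 kcal/mol at M06-2X/6-311+G(d,p), 24.3 kcal/mol at ωB97X-D/6-311+G(d,p) and 25.1 kcal/mol at ωB97M-V/def2-TZVP.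

Each of these can also be stated as a shift against the method that produced the geometries. For one functional, going from B3LYP-D3(BJ)/def2-SVP to M06-2X/6-311+G(d,p)//B3LYP-D3(BJ)/def2-SVP, in electronic energy in the gas phase, raises the barrier, counted from the separated molecules, by 5.5 kcal/mol. For another, going from B3LYP-D3(BJ)/def2-SVP to ωB97X-D/6-311+G(d,p)//B3LYP-D3(BJ)/def2-SVP, in electronic energy in the gas phase, raises the barrier, counted from the separated molecules, by 4.7 kcal/mol.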